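At the reactant end of the path stands a four-membered ring, and the step to be examined is drawn as `C[C:4]1=[CH:7][C:1](=O)[C@:2]1(C)C(F)F>>C/[C:4]([CH:7]=[C:1]=O)=[C:2](\C)C(F)F`. What has to be known at the outset is what the drawing itself settles. The ring holds C1, C2, C4 and C7. C1 carries the carbonyl oxygen. C2 carries a methyl group and a difluoromethyl group. C4 carries a methyl group and is doubly bonded to C7, the one ring carbon that bears a hydrogen. On the right-hand side the ring is gone, and an open chain runs through C2, C4, C7 and C1 to the oxygen. C1-C2 breaks. C1-C7 rises to a double bond, and C4-C2 rises to a double bond. C7-C4 drops to a single bond. C1 then has two double bonds, one to oxygen and one to C7. Four bonds change in all, and one of them breaks.

The step drawn here, read from left to right, is an electrocyclic ring opening of a cyclobutenone to a vinylketene.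

The drawing stops there, and a careful reader asks what it leaves open. How stretched is the breaking bond at a given height on the path? Where does the transition state lie? How do the two ends of the path compare? In how many stages do the bonds change? How high is the barrier? None of this can be read from the two structures, and each answer needs a number with its terms stated. The level is B3LYP-D3(BJ)/def2-SVP in the gas phase and the energies are given in electronic energy, unless something else is named; a barrier is counted from the minimum at the reactant end of the path. Likewise, the bond orders are of Wiberg's kind, in the IAO basis and the charges are IAO charges.

The one ring bond that is gone on the right is C1-C2, so that is the distance to follow. In the calculation, at 2% of the stretch of the path in which the bonds change the electronic energy at B3LYP-D3(BJ)/def2-SVP in the gas phase is 9.8 kcal/mol above the minimum at the reactant end of the path, with C1-C2 at 1.64 Å (bond order 0.83).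

One point on the path gives one distance and one height, and neither places the bond within its whole change. Where along the stretch does the breaking bond reach the midpoint of its change? C1-C2 reaches half of its change at 50% of the stretch of the path in which the bonds change.

In how many stages do the bonds change? Along the path the bonds change in one stage.

Next comes the position of the saddle point. Where does the transition state lie? The transition state lies at 57% of the stretch of the path in which the bonds change. Judged by how far the bond changes have come, the transition state is late.

A position still leaves the height open, and it needs a number of its own. How high is the barrier? The calculation returns a barrier in electronic energy above the minimum at the reactant end of the path at B3LYP-D3(BJ)/def2-SVP in the gas phase that comes to 25.5 kcal/mol, and right beside it stands a barrier in electronic energy above the minimum at the reactant end of the path at ωB97M-V/def2-TZVP//B3LYP-D3(BJ)/def2-SVP in the gas phase that comes to 27.9 kcal/mol.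

A position on the path names no distance, and a sceptic will take no position on trust without seeing the atoms there. So the pair to look at again is C1 and C2, at the top of the climb. Along the path, at 57% of the stretch of the path in which the bonds change the electronic energy at B3LYP-D3(BJ)/def2-SVP in the gas phase is 25.5 kcal/mol above the minimum at the reactant end of the path, with C1-C2 at 2.17 Å (bond order 0.37). The point at 57% of that stretch is not the path's end: its energy stands 23.1 kcal/mol above the minimum at the product end of the path. The step comes with a reaction energy of 2.4 kcal/mol in electronic energy between the minima at the two ends of the path at B3LYP-D3(BJ)/def2-SVP in the gas phase.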